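The bonds to be made and broken are named by the atom labels of the reaction `FC(F)(F)c1cccc([C:5]([CH:3]=[C:4]=[O:9])=[O:8])c1.C[C:7]#[C:6]C>>C[c:7]1[o:8][c:5](-c2cccc(C(F)(F)F)c2)[cH:3][c:4](=[O:9])[c:6]1C`. The step drawn here, read from left to right, is a [4+2] cycloaddition of an alpha-oxoketene with an alkyne to a 4H-pyran-4-one. Two bonds have to be made, O8-C7 and C4-C6, and no pair of atoms is parted outright; the other changes are changes of bond order between atoms that stay joined.

In the ketene, `[O:9]=[C:4]=[CH:3][C:5](=[O:8])c1cccc(C(F)(F)F)c1`, C5 is a carbonyl carbon: it is doubly bonded to O8, and it carries a phenyl ring with a trifluoromethyl group meta to C5. A single bond joins C5 to C3, which bears one hydrogen and is doubly bonded to C4, and C4 is doubly bonded to O9. The four atoms O8, C5, C3 and C4 form an unbroken chain, and its two ends, O8 and C4, are the atoms that take up the alkyne. The alkyne, `C[C:7]#[C:6]C`, is symmetric as drawn: C6 and C7 are joined by a triple bond, and each carries one methyl group.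

Within the chain, O8-C5 drops to a single bond, C3-C4 drops to a single bond, and C5-C3 rises to a double bond. The triple bond C7-C6 becomes a double bond. O9-C4 is drawn double on both sides of the arrow.

The product holds a new six-membered ring with one oxygen atom in it. O8 is now the ring oxygen, bound to C5 and C7. C4 is a ring carbonyl carbon bound to C6, while C6 and C7 each retain their methyl group.

On geometries from B3LYP-D3(BJ)/def2-SVP throughout: electronic energies in the gas phase, with barriers from the separated molecules. This step's barrier is 13.0 kcal/mol at B3LYP-D3(BJ)/def2-SVP and 16.3 kcal/mol at B3LYP-D3(BJ)/def2-TZVP: it moves by +3.3 kcal/mol. Over 47 steps of the class, computed alike, that change has a median of +3.4 kcal/mol; its middle eight tenths run from +2.9 kcal/mol to +4.1 kcal/mol: this step lies inside that span. In eight of ten or more of these steps the class's median, added to the barrier at B3LYP-D3(BJ)/def2-SVP, gave the barrier at B3LYP-D3(BJ)/def2-TZVP to within 0.7 kcal/mol: on a next step of the class computed alike allow for that much. This step's own sum, 16.4 kcal/mol, misses its barrier at B3LYP-D3(BJ)/def2-TZVP by 0.1 kcal/mol: within the allowance.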